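What does the transition state of this step look like, and how high is its barrier?

The reaction as drawn is `COC/[CH:4]=[N+:9]1\CCC(=O)[N-:7]1.N#CC[N:2]=[CH2:8]>>COC[C@H:4]1[N:9]2CCC(=O)[N:7]2[CH2:8][N:2]1CC#N`. As drawn, from left to right, this step is a 1,3-dipolar cycloaddition of an azomethine imine to an imine. Partner A is `COC/[CH:4]=[N+:9]1\CCC(=O)[N-:7]1`, which bears C4, N7 and N9, and partner B is `[CH2:8]=[N:2]CC#N`, which bears N2 and C8.

Which groups sit on the reacting atoms? The ring of partner A has five members and holds a carbonyl group. N7 carries the formal negative charge and stands next to that carbonyl group. N9 carries the formal positive charge, is bonded to N7 and is double-bonded to C4, which bears the methoxymethyl group. In partner B, N2 bears the cyanomethyl group and is double-bonded to C8, a methylene end.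

Two bonds form, C4-N2 and N7-C8. C4-N9 drops to a single bond, and so does N2-C8. The product holds two five-membered rings that share one bond.

How long are the two forming bonds at the saddle point? The optimised transition state has lengths of 2.17 Å for C4-N2 and 1.88 Å for N7-C8 at the transition state. Its shape is endo: the cyanomethyl group on N2 points to the side of N9, the dipole's middle atom. The end points are C4-N2 measuring 1.48 Å at the product end of the path and N7-C8 measuring 1.45 Å. The saddle point has a single imaginary frequency of 390i cm-1. Within that mode, C4-N2 makes up 36% of the stretching of the two forming bonds in the imaginary mode, and N7-C8 makes up 64% of the stretching of the two forming bonds in the imaginary mode.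

Bond orders are Wiberg bond orders in the IAO basis and charges are IAO charges, at B3LYP-D3(BJ)/def2-SVP. How far has each bond come? The transition state carries a C4-N2 bond order of 0.33 at the transition state and an N7-C8 bond order of 0.51. For the two drawn double bonds, the values are a C4-N9 bond order of 1.42 and an N2-C8 bond order of 1.42. C4-N2 has covered 34% of the way to its product bond order, and N7-C8 has covered 53% of the way to its product bond order. The two forming bonds have made 43% of their change in bond order on average, and the transition state is central.

Does the path pass through an intermediate? The path has a single stage, with a synchronicity of 0.78 at the transition state.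

Which partner gives up electrons? Partner A has given up 0.15 e of charge at the transition state, and partner B has taken up 0.15 e of charge at the transition state. On the frontier orbitals, the gap from the HOMO of partner B to the LUMO of partner A at B3LYP-D3(BJ)/def2-SVP, 6.0 eV, is larger than the gap from the HOMO of partner A to the LUMO of partner B at B3LYP-D3(BJ)/def2-SVP, 5.0 eV.

The setting, unless another is named: free energy (harmonic, 1 M), PBE0-D3(BJ)/def2-TZVP//B3LYP-D3(BJ)/def2-SVP, the gas phase, with a barrier measured from the separated molecules. What does it cost to bend each partner into shape? The electronic distortion energy of partner A at B3LYP-D3(BJ)/def2-SVP in the gas phase, 15.2 kcal/mol, is larger than that of partner B, 10.6 kcal/mol. Against this cost stands an electronic interaction energy of -26.4 kcal/mol between the two distorted partners at the transition state at B3LYP-D3(BJ)/def2-SVP in the gas phase.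

How high is the barrier? The calculation gives a barrier of 15.8 kcal/mol in free energy (harmonic, 1 M) above the separated molecules at PBE0-D3(BJ)/def2-TZVP//B3LYP-D3(BJ)/def2-SVP in the gas phase.

Where does the step end? In the calculation it ends with a reaction energy that comes to -23.0 kcal/mol in free energy (harmonic, 1 M) between the separate, relaxed molecules of the two sides at PBE0-D3(BJ)/def2-TZVP//B3LYP-D3(BJ)/def2-SVP in the gas phase.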